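`O(C(C)=O)CCC[C@@H](C1[C@@H](OC(=O)C)[C@@H]2[C:4](=[CH2:1])C(O[C@@H]2CC=1CN1CCCC1)=O)C.C[CH:6]C`

The bonds to look at are C1-C6 and C1-C4, in this reaction as drawn: `O(C(C)=O)CCC[C@@H](C1[C@@H](OC(=O)C)[C@@H]2[C:4](=[CH2:1])C(O[C@@H]2CC=1CN1CCCC1)=O)C.C[CH:6]C>>C1CCN(CC2=C([C@H](CCCOC(C)=O)C)[C@H]([C@H]3[C@H](OC([C:4]3[CH2:1][CH:6](C)C)=O)C2)OC(=O)C)C1`. C1-C6 is the new bond: it joins C6, the radical carbon of the isopropyl radical, to C1, the methylene carbon of the substrate. C1-C4 becomes single. In the product C4 carries the unpaired electron. The step is an attack of a carbon radical at the methylene carbon of an alkene that bears a carbonyl group.

Now the neighbours. C1 carries two hydrogens and is otherwise bonded only to C4. C4 carries the carbonyl carbon of a ring ester and a ring-fusion carbon. C6 carries two methyl groups and one hydrogen. The ester ring has five members and shares an edge with a six-membered carbon ring. That carbon ring also bears an acetate group, a side chain ending in a second acetate, and a pyrrolidine ring joined through a methylene group.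

How close do C1 and C6 stand at the saddle point, and how far has C1-C4 stretched there? The transition state has C1-C6 measuring 2.40 Å in the transition state and a C1-C4 distance of 1.34 Å at the saddle. Set beside these, the alkene of the substrate has a C1-C4 length of 1.32 Å in the path's first minimum. On the other side of the step, the computation yields C1-C6 measuring 1.54 Å at the product end of the path beside C1-C4 measuring 1.48 Å at the end of the path.

How high is the barrier, and how much energy does the whole step release or take up? Now the energies: barriers start from the complex of the two partners, in gas-phase electronic energy. The neural network potential OrbMol v2 gave energies and coordinates. The calculation finds a 3.4 kcal/mol barrier. For the whole step, the optimised structures give a reaction energy of -31.7 kcal/mol, between the minima at either end. The barrier starts from a single arrangement and conformer of the partners, and a lower one is not ruled out. The potential imitates ωB97M-V in def2-TZVPD.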